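The forecaster's first thought on seeing `C/[N+:10]([CH2-:4])=[CH:2]\[C:7](C)=[O:8].CC(=O)N[CH:1]=[CH2:5]>>CC(=O)N[C@H:1]1[CH2:4][N:10](C)[C@@H:2]([C:7](C)=[O:8])[CH2:5]1` went to the acetyl group on C2. As drawn, from left to right, this step is a 1,3-dipolar cycloaddition of an azomethine ylide to an alkene. Partner A is `[CH2-:4]/[N+:10](C)=[CH:2]/[C:7](C)=[O:8]`, which bears C2, C4, C7, O8 and N10, and partner B is `[CH2:5]=[CH:1]NC(C)=O`, which bears C1 and C5.

What can be read off the drawing? C2 carries the acetyl group through C7, whose oxygen is O8, and C2 is drawn doubly bound to the positive N10. C4 is the negative methylene end on N10, and N10 also bears a methyl group. In partner B, C1 carries the acetamido nitrogen and is doubly bound to the methylene end C5. Two bonds form, C2-C5 and C4-C1, while C5-C1 and C2-N10 each drop to a single bond. The drawn product holds a five-membered ring with one nitrogen in it.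

Which new bond should be the tighter one? The forecaster reasoned that the acetyl group would draw negative charge out of C2 and would leave C4 as the carbon bearing the most of it. It reasoned that the acetamido nitrogen would donate electrons into the alkene and would make C5 its nucleophilic end. The forecaster concluded that the partners should match crosswise, with the electron-poor C2 pairing with the electron-rich C5. That bond should lead and should be the short one at the transition state. The forecaster reasoned that C1 should already be sharing its electrons with nitrogen, and that C4-C1 should therefore lag and stay clearly longer.

How high should the climb be? The forecaster reasoned that an acetyl group should make this ylide less reactive than a bare one. It judged the alkene to be only a moderate partner. From these two points the forecaster judged how high the enthalpy barrier should stand.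

Where on the path should the transition state sit? The forecaster argued that two strong new bonds should make the step strongly exothermic. It concluded that the transition state should be early, with both new bonds still long and unequal.

Now to the calculation, and to the shape of the path. The path runs in one stage. The saddle point on it has a single imaginary frequency of 402i cm-1. This transition state is endo, with the C7-O8 carbonyl group s-cis to the reacting C2-N10 double bond.

How high is the climb? The setting, unless another is named: enthalpy, ωB97M-V/def2-TZVP//B3LYP-D3(BJ)/def2-SVP, the gas phase, with a barrier measured from the separated molecules. In the calculation, level after level on the same structures (the saddle point and the minima on both sides, from B3LYP-D3(BJ)/def2-SVP), the barrier in enthalpy above the separated molecules in the gas phase reads 2.2 kcal/mol at B3LYP-D3(BJ)/def2-SVP, 2.2 kcal/mol at M06-2X/6-31G(d), 5.7 kcal/mol at M06-2X/def2-TZVP, 4.9 kcal/mol at ωB97X-D/6-311+G(d,p) and 5.2 kcal/mol at ωB97M-V/def2-TZVP. The blind forecast of 14.0 kcal/mol for the barrier in enthalpy above the separated molecules at ωB97M-V/def2-TZVP//B3LYP-D3(BJ)/def2-SVP in the gas phase turned out 8.8 kcal/mol too high.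

What does the whole step come to? Between the two sides the calculation has a -54.7 kcal/mol reaction energy between the separate, relaxed molecules of the two sides, in enthalpy at ωB97M-V/def2-TZVP//B3LYP-D3(BJ)/def2-SVP in the gas phase.

What does it cost to bend the partners into their shapes at the saddle point? The electronic distortion energy of partner A at B3LYP-D3(BJ)/def2-SVP in the gas phase, 11.4 kcal/mol, is larger than that of partner B, 9.5 kcal/mol. Against that cost stands an electronic interaction energy of -19.6 kcal/mol between the two distorted partners at the transition state at B3LYP-D3(BJ)/def2-SVP in the gas phase.

How do the frontier orbitals of the partners line up? Partner A has the HOMO of partner A at -5.2 eV at B3LYP-D3(BJ)/def2-SVP and the LUMO of partner A at -1.5 eV at B3LYP-D3(BJ)/def2-SVP. Partner B has the HOMO of partner B at -6.3 eV at B3LYP-D3(BJ)/def2-SVP and the LUMO of partner B at -0.3 eV at B3LYP-D3(BJ)/def2-SVP. The gap from the HOMO of partner A to the LUMO of partner B at B3LYP-D3(BJ)/def2-SVP, 4.9 eV, and the gap from the HOMO of partner B to the LUMO of partner A at B3LYP-D3(BJ)/def2-SVP, 4.8 eV, are about the same.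

How much charge passes between the two? By bond order is meant the Wiberg bond order in the IAO basis, by charge the IAO charge, at B3LYP-D3(BJ)/def2-SVP. Partner A has given up 0.09 e of charge at the transition state, and partner B has taken up 0.09 e of charge at the transition state.

Next come the distances across which the ring is closing. The optimised structure has a C2-C5 distance of 2.41 Å at the transition state. The forecast of 2.15 Å for C2-C5 turned out 0.26 Å too short. Across the other pair of atoms it has a C4-C1 distance of 2.19 Å. The forecast of 2.60 Å for C4-C1 turned out 0.41 Å too long. C2-C5 at the transition state, 2.41 Å, is longer than C4-C1, 2.19 Å. C2-C5 makes up 35% of the stretching of the two forming bonds in the imaginary mode, and C4-C1 makes up 65% of the stretching of the two forming bonds in the imaginary mode. The ring closes with a C2-C5 distance of 1.54 Å at the product end of the path and a C4-C1 distance of 1.56 Å.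

How far have the bonds come at the saddle point? The new bonds stand at a C2-C5 bond order of 0.29 at the transition state and a C4-C1 bond order of 0.37. In the rest of the reacting skeleton the computed structure has a C5-C1 bond order of 1.51, a C4-N10 bond order of 1.33 and a C7-O8 bond order of 1.70, and the acetyl side adds a C2-C7 bond order of 1.15. C2-C5 has covered 29% of the way to its product bond order, and C4-C1 has covered 38% of the way to its product bond order. The two forming bonds have made 33% of their change in bond order on average, with a synchronicity of 0.87 at the transition state. The blind forecast that the transition state would be early holds: the transition state is early.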